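Two bonds have to be made in `FC(F)(F)[C:4]#[N+:6][O-:1].C[C:2](C)=[N:3]C(F)(F)F>>C[C:2]1(C)[O:1][N:6]=[C:4](C(F)(F)F)[N:3]1C(F)(F)F`: C4-N3 and O1-C2. No bond is drawn as breaking outright. C4-N6 is a triple bond on the left and a double bond on the right, and N3-C2 drops to a single bond. On the left, N6 carries a formal plus charge and O1 a formal minus charge; on the right both atoms are neutral. A trifluoromethyl group stands on C4 and another on N3, and C2 bears two methyl groups. Let us walk round the drawn product: C2, O1, N6, C4, N3 and back to C2, a ring of five atoms. As drawn, from left to right, this step is a 1,3-dipolar cycloaddition of a nitrile oxide to an imine.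

We have the structures on the board now, and three things are open. How high is the barrier for this step? How much energy does the whole step release? And how far do those two numbers differ from level to level?

We begin with the level at which the structures are found. The saddle point and the minima on both sides are optimised at B3LYP-D3(BJ)/def2-SVP, and at the saddle point the reacting atoms form a ring of five atoms. Every other level on our board is a single point on those structures. The level is B3LYP-D3(BJ)/def2-SVP in the gas phase and the energies are given in electronic energy, unless something else is named; a barrier is counted from the separated molecules. The calculation gives a barrier of 6.4 kcal/mol in electronic energy above the separated molecules at B3LYP-D3(BJ)/def2-SVP in the gas phase. For the step from end to end, we write down a reaction energy of -41.6 kcal/mol in electronic energy between the separate, relaxed molecules of the two sides at B3LYP-D3(BJ)/def2-SVP in the gas phase.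

Now we keep the basis set and change the rest of the method: the next level is ωB97X-D/def2-SVP. Here our board shows a barrier of 9.5 kcal/mol in electronic energy above the separated molecules at ωB97X-D/def2-SVP//B3LYP-D3(BJ)/def2-SVP in the gas phase. Its entry for the whole step is a reaction energy of -47.7 kcal/mol in electronic energy between the separate, relaxed molecules of the two sides at ωB97X-D/def2-SVP//B3LYP-D3(BJ)/def2-SVP in the gas phase. In electronic energy in the gas phase, the change from B3LYP-D3(BJ)/def2-SVP to ωB97X-D/def2-SVP//B3LYP-D3(BJ)/def2-SVP raises the barrier, counted from the separated molecules, by 3.1 kcal/mol.

Next we move to the other basis set on our list, which two levels share. We take M06-2X/def2-TZVP to start with. The computed value is a barrier of 13.5 kcal/mol in electronic energy above the separated molecules at M06-2X/def2-TZVP//B3LYP-D3(BJ)/def2-SVP in the gas phase. Across the whole step we note a reaction energy of -43.7 kcal/mol in electronic energy between the separate, relaxed molecules of the two sides at M06-2X/def2-TZVP//B3LYP-D3(BJ)/def2-SVP in the gas phase. In electronic energy in the gas phase, the change from B3LYP-D3(BJ)/def2-SVP to M06-2X/def2-TZVP//B3LYP-D3(BJ)/def2-SVP raises the barrier, counted from the separated molecules, by 7.1 kcal/mol.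

The remaining level is ωB97M-V/def2-TZVP. Its single point yields a barrier of 11.1 kcal/mol in electronic energy above the separated molecules at ωB97M-V/def2-TZVP//B3LYP-D3(BJ)/def2-SVP in the gas phase. The whole step carries a reaction energy of -45.7 kcal/mol in electronic energy between the separate, relaxed molecules of the two sides at ωB97M-V/def2-TZVP//B3LYP-D3(BJ)/def2-SVP in the gas phase. In electronic energy in the gas phase, the change from B3LYP-D3(BJ)/def2-SVP to ωB97M-V/def2-TZVP//B3LYP-D3(BJ)/def2-SVP raises the barrier, counted from the separated molecules, by 4.7 kcal/mol.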